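For the step `CN(C)C(=O)c1cccc([C:6]2=[CH:4][C:8](=[O:2])[C:9](=[O:1])[O:3]2)c1>>CN(C)C(=O)c1cccc([C:6]([CH:4]=[C:8]=[O:2])=[O:3])c1.[C-:9]#[O+:1]`, how high is the barrier at each of several levels of theory, all taken on one set of optimised structures, and how far does each value lie from the one at the level of those structures?

The bonds to break are O3-C9 and C9-C8, and the drawing shows no new bond between atoms that were apart. The reactant carries a five-membered ring of O3, C6, C4, C8 and C9, with the aryl ring and its dimethylamide group on C6. Once the two bonds are gone, C9 and O1 leave as carbon monoxide, drawn with a triple bond. In the remaining chain, C4-C6 drops to a single bond, O3-C6 rises to a double bond and C8-C4 rises to a double bond. As drawn, from left to right, this step is a loss of carbon monoxide from a furan-2,3-dione to an alpha-oxoketene.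

The saddle point and the minima on both sides were optimised at B3LYP-D3(BJ)/def2-SVP in gas phase, and every other level is a single point on those structures. How high is the saddle point, and what energy goes with the full step? Unless something else is named, an energy here is an electronic energy at B3LYP-D3(BJ)/def2-SVP in the gas phase, and a barrier is counted from the reactant at its lowest located minimum. The calculation finds a barrier of 28.2 kcal/mol in electronic energy above the reactant at its lowest located minimum at B3LYP-D3(BJ)/def2-SVP in the gas phase. The full step, taken through to its two separate products, comes with a reaction energy of 22.1 kcal/mol in electronic energy between the separate, relaxed molecules of the two sides at B3LYP-D3(BJ)/def2-SVP in the gas phase.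

What part does the dispersion term play in that barrier? At B3LYP-D3(BJ)/def2-SVP, in electronic energy, the D3(BJ) dispersion term moves the barrier, counted from the reactant at its lowest located minimum, by 0.3 kcal/mol, which counts as about the same.

The next level on the list is B3LYP/def2-SVP, which carries no dispersion term. Computed on the same structures, the step has a barrier of 28.5 kcal/mol in electronic energy above the reactant at its lowest located minimum at B3LYP/def2-SVP//B3LYP-D3(BJ)/def2-SVP in the gas phase. Its full course comes with a reaction energy of 19.1 kcal/mol in electronic energy between the separate, relaxed molecules of the two sides at B3LYP/def2-SVP//B3LYP-D3(BJ)/def2-SVP in the gas phase.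

A change of basis set leads to B3LYP/6-31G(d). What does the saddle point come to there? The step now has a barrier of 27.4 kcal/mol in electronic energy above the reactant at its lowest located minimum at B3LYP/6-31G(d)//B3LYP-D3(BJ)/def2-SVP in the gas phase, and its full course comes with a reaction energy of 19.3 kcal/mol in electronic energy between the separate, relaxed molecules of the two sides at B3LYP/6-31G(d)//B3LYP-D3(BJ)/def2-SVP in the gas phase. How far is that barrier from the one at the level of the structures? Set against B3LYP-D3(BJ)/def2-SVP, B3LYP/6-31G(d)//B3LYP-D3(BJ)/def2-SVP moves the barrier, counted from the reactant at its lowest located minimum, by 0.8 kcal/mol, which counts as about the same, both in electronic energy in the gas phase.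

The same basis set serves M06-2X/6-31G(d). Here the reactant faces a barrier of 30.6 kcal/mol in electronic energy above the reactant at its lowest located minimum at M06-2X/6-31G(d)//B3LYP-D3(BJ)/def2-SVP in the gas phase. The full step comes with a reaction energy of 19.9 kcal/mol in electronic energy between the separate, relaxed molecules of the two sides at M06-2X/6-31G(d)//B3LYP-D3(BJ)/def2-SVP in the gas phase. And the shift? Set against B3LYP-D3(BJ)/def2-SVP, M06-2X/6-31G(d)//B3LYP-D3(BJ)/def2-SVP raises the barrier, counted from the reactant at its lowest located minimum, by 2.4 kcal/mol, both in electronic energy in the gas phase.

Two levels remain, and they share a basis set. For ωB97X-D/def2-TZVP, the step has a barrier of 29.8 kcal/mol in electronic energy above the reactant at its lowest located minimum at ωB97X-D/def2-TZVP//B3LYP-D3(BJ)/def2-SVP in the gas phase. Its full course comes with a reaction energy of 16.3 kcal/mol in electronic energy between the separate, relaxed molecules of the two sides at ωB97X-D/def2-TZVP//B3LYP-D3(BJ)/def2-SVP in the gas phase. Set against B3LYP-D3(BJ)/def2-SVP, ωB97X-D/def2-TZVP//B3LYP-D3(BJ)/def2-SVP raises the barrier, counted from the reactant at its lowest located minimum, by 1.6 kcal/mol, both in electronic energy in the gas phase.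

For PBE0-D3(BJ)/def2-TZVP, the reactant faces a barrier of 32.2 kcal/mol in electronic energy above the reactant at its lowest located minimum at PBE0-D3(BJ)/def2-TZVP//B3LYP-D3(BJ)/def2-SVP in the gas phase. The full step comes with a reaction energy of 25.1 kcal/mol in electronic energy between the separate, relaxed molecules of the two sides at PBE0-D3(BJ)/def2-TZVP//B3LYP-D3(BJ)/def2-SVP in the gas phase. Set against B3LYP-D3(BJ)/def2-SVP, PBE0-D3(BJ)/def2-TZVP//B3LYP-D3(BJ)/def2-SVP raises the barrier, counted from the reactant at its lowest located minimum, by 4.0 kcal/mol, both in electronic energy in the gas phase.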